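What sits on the reacting atoms? The reaction as drawn is `O=[N+]([O-])c1cccc([N:6]=[N+:5]=[N-:4])c1.CO[CH:9]=[CH2:2]>>CO[C@H:9]1[N:4]=[N:5][N:6](c2cccc([N+](=O)[O-])c2)[CH2:2]1`. N6 of the azide carries an aryl ring with a nitro group in the meta position, N5 is the central nitrogen, and N4 is the bare terminal one. On the other partner, C9 carries a methoxy group and C2 is a methylene end.

Which bonds change? Two bonds form, N6-C2 and N4-C9. N6-N5 drops to a single bond and C2-C9 drops to a single bond. The drawn product holds a ring of five atoms.

As drawn, from left to right, this step is a 1,3-dipolar cycloaddition of an azide to an alkene.

How high should the climb be? The forecaster expected the nitro group to lower the azide's accepting orbital, and it expected the methoxy group to raise the alkene's filled orbital. The azide would still have to bend and the alkene would have to distort. The forecaster concluded that the barrier should lie a bit below that of a plain aryl azide with a plain alkene.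

How much energy should the step release? The forecaster reasoned that a carbon-carbon double bond and part of the azide's cumulated system would become two new single bonds, so it expected a clear release. It thought that the new ring and the lost conjugation of the methoxy oxygen would trim that gain.

One convention comes first: what follows is electronic energy at ωB97M-V/def2-TZVP on geometries from B3LYP-D3(BJ)/def2-SVP in the gas phase, with each barrier counted from the separated molecules, wherever nothing else is named. For the saddle point the calculation gives a barrier of 23.2 kcal/mol in electronic energy above the separated molecules at ωB97M-V/def2-TZVP//B3LYP-D3(BJ)/def2-SVP in the gas phase. As for the climb, the blind forecast of 17.0 kcal/mol for the barrier in electronic energy above the separated molecules at ωB97M-V/def2-TZVP//B3LYP-D3(BJ)/def2-SVP in the gas phase turned out 6.2 kcal/mol too low.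

From where is the barrier counted? The two partners also form a complex, which offers a second zero. The climb then comes out as a barrier of 26.2 kcal/mol in electronic energy above the complex of the two partners at ωB97M-V/def2-TZVP//B3LYP-D3(BJ)/def2-SVP in the gas phase. Counted from the complex of the two partners the barrier in electronic energy at B3LYP-D3(BJ)/def2-SVP in the gas phase is 5.1 kcal/mol higher than counted from the separated molecules. Keep basis-set superposition in mind: with a double-zeta basis, partners that sit close use each other's basis functions, so the complex and the saddle point both come out a few kcal/mol too low relative to the separated molecules.

How far does the choice of method move the barrier? On the geometries optimised at B3LYP-D3(BJ)/def2-SVP, the saddle point's and those of the minima on both sides, the barrier in electronic energy above the separated molecules in the gas phase comes to 16.4 kcal/mol at B3LYP-D3(BJ)/def2-SVP, 14.5 kcal/mol at B3LYP-D3(BJ)/6-31G(d), 20.7 kcal/mol at M06-2X/6-31G(d), 21.3 kcal/mol at ωB97X-D/def2-SVP and 23.2 kcal/mol at ωB97M-V/def2-TZVP. Taken one at a time, going from B3LYP-D3(BJ)/def2-SVP to B3LYP-D3(BJ)/6-31G(d)//B3LYP-D3(BJ)/def2-SVP, in electronic energy in the gas phase, lowers the barrier, counted from the separated molecules, by 1.9 kcal/mol. In the other direction, going from B3LYP-D3(BJ)/def2-SVP to M06-2X/6-31G(d)//B3LYP-D3(BJ)/def2-SVP, in electronic energy in the gas phase, raises the barrier, counted from the separated molecules, by 4.3 kcal/mol. Likewise, going from B3LYP-D3(BJ)/def2-SVP to ωB97X-D/def2-SVP//B3LYP-D3(BJ)/def2-SVP, in electronic energy in the gas phase, raises the barrier, counted from the separated molecules, by 4.9 kcal/mol.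

What does a continuum around the molecules do to the barrier? First, the barrier, counted from the separated molecules, moves by 0.8 kcal/mol on the way from the gas phase into a conductor-like polarizable continuum model of toluene, at B3LYP-D3(BJ)/def2-SVP, in electronic energy: the two values count as about the same. Second, the barrier, counted from the separated molecules, rises by 1.4 kcal/mol on the way from the gas phase into a conductor-like polarizable continuum model of acetonitrile, at B3LYP-D3(BJ)/def2-SVP, in electronic energy. Third, the barrier, counted from the separated molecules, moves by 0.3 kcal/mol on the way from the gas phase into the SMD (solvation model based on density) continuum model of acetonitrile, at B3LYP-D3(BJ)/def2-SVP, in electronic energy: the two values count as about the same.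

Where does the step lead? The calculation arrives at a -30.3 kcal/mol reaction energy in electronic energy between the separate, relaxed molecules of the two sides at ωB97M-V/def2-TZVP//B3LYP-D3(BJ)/def2-SVP in the gas phase. The blind forecast of -26.0 kcal/mol for the reaction energy in electronic energy between the separate, relaxed molecules of the two sides at ωB97M-V/def2-TZVP//B3LYP-D3(BJ)/def2-SVP in the gas phase turned out 4.3 kcal/mol too high. The path shows a -27.3 kcal/mol reaction energy in electronic energy between the minima at the two ends of the path at ωB97M-V/def2-TZVP//B3LYP-D3(BJ)/def2-SVP in the gas phase. The same path carries a -22.4 kcal/mol reaction energy in electronic energy between the minima at the two ends of the path at B3LYP-D3(BJ)/def2-SVP in the gas phase.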